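Here is the step on the board today, and I want you to read it with me: `C[C:6]([CH3:1])=[C:4](C)/[CH:9]=[N:8]/C1CCC1>>C[C:6](=[CH2:1])/[C:4](C)=[CH:9]\[NH:8]C1CCC1`. The forecaster thought of the imine on the left as the more stable tautomer of the pair. The step drawn here, read from left to right, is a [1,5] sigmatropic shift of hydrogen from a methyl group, cis to the imine carbon and facing the lone pair of nitrogen, to the nitrogen of a 1-azadiene, giving a dienamine.

Trace the atoms for yourselves. H1 is bonded to C1, and C1 is a methyl carbon on C6. A further methyl group stands on C6, and C4 has a methyl group too. C6-C4 is drawn double, C4 is joined to C9, and C9-N8 is drawn double. N8 carries the cyclobutyl ring. What has to change? H1-C1 breaks and H1-N8 forms. Along the chain, C1-C6 rises to a double bond, C6-C4 drops to a single bond, C4-C9 rises to a double bond and C9-N8 drops to a single bond.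

Now put yourself in the forecaster's place, with only this drawing in front of you. What can you say about the two ends? The forecaster reasoned that a carbon-nitrogen double bond and a carbon-hydrogen bond should outweigh a carbon-carbon double bond and a nitrogen-hydrogen bond. It argued that the left side would keep a fully substituted alkene while the right side would gain a terminal methylene. It expected the step to be uphill from left to right. The forecaster concluded that this climb should push the transition state toward the product side, and it pictured a late transition state.

How high would the barrier be? The forecaster thought that nitrogen as the receiving end should lower the barrier slightly, and it expected the uphill energy to raise it again. The forecaster concluded with a single figure for that barrier. And the two bonds to H1? The forecaster expected H1-C1 to be stretched at the transition state. It reasoned that H1-N8 should still be somewhat beyond a normal length, but closer to it than H1-C1 would be to its own.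

Now the calculation. What kind of point is the saddle? The optimised structure has a single imaginary frequency of 1808i cm-1. H1-N8 makes up 52% of the stretching of the two forming and breaking bonds in the imaginary mode, and H1-C1 makes up 48% of the stretching of the two forming and breaking bonds in the imaginary mode. Along the path the bonds change in one stage.

Energies come next, and you need the convention in front of you: unless something else is named, barriers are counted from the minimum at the reactant end of the path and given in electronic energy, in the gas phase, at ωB97M-V/def2-TZVP//B3LYP-D3(BJ)/def2-SVP. Start with the two ends of the path, where the calculation puts a 1.9 kcal/mol reaction energy between the minima at the two ends of the path, in electronic energy at ωB97M-V/def2-TZVP//B3LYP-D3(BJ)/def2-SVP in the gas phase. How high is the climb between them? With the saddle point and the minima on both sides kept as optimised at B3LYP-D3(BJ)/def2-SVP, the barrier in electronic energy above the minimum at the reactant end of the path in the gas phase comes to 24.5 kcal/mol at B3LYP-D3(BJ)/def2-SVP, 28.2 kcal/mol at B3LYP-D3(BJ)/6-31G(d), 27.9 kcal/mol at M06-2X/6-311+G(d,p), 22.5 kcal/mol at PBE0-D3(BJ)/def2-SVP and 28.6 kcal/mol at ωB97M-V/def2-TZVP. The blind forecast of 34.0 kcal/mol for the barrier in electronic energy above the minimum at the reactant end of the path at ωB97M-V/def2-TZVP//B3LYP-D3(BJ)/def2-SVP in the gas phase lies 5.4 kcal/mol over the calculated value.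

Back to the geometry, and to the carbon side of the moving hydrogen. The path opens with an H1-C1 distance of 1.10 Å at the reactant end of the path. Then comes an H1-C1 distance of 1.39 Å at the transition state. The forecast of 1.42 Å for H1-C1 is 0.03 Å longer than the calculated value and counts as a hit.

What about the nitrogen side? The path closes with an H1-N8 distance of 1.02 Å at the product end of the path. Back at the saddle point stands an H1-N8 distance of 1.32 Å at the transition state. The forecast of 1.30 Å for H1-N8 is 0.02 Å shorter than the calculated value and counts as a hit.

Bond orders now, and one convention for them: the charges are IAO charges and the bond orders are of Wiberg's kind, in the IAO basis, at B3LYP-D3(BJ)/def2-SVP. Around H1 you read an H1-N8 bond order of 0.44 at the transition state and an H1-C1 bond order of 0.44. Along the chain you see a C1-C6 bond order of 1.33 and a C4-C9 bond order of 1.34. Beside them stand a C6-C4 bond order of 1.41 and a C9-N8 bond order of 1.51. How far have the two bonds to H1 come? H1-N8 stands at 50% of its change in bond order, and H1-C1 stands at 54% of its change in bond order. On average the two forming and breaking bonds stand at 52% of their change in bond order. As to the look of the saddle point, the blind forecast that the transition state would be late does not hold: this is a central transition state.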